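`CC[S-:8].COC(=O)[CH2:9][Cl:2]`

Let us take today's case bond by bond. The S8-C9 bond forms and the C9-Cl2 bond breaks; that is the whole list of changes. Here is the reaction with the labels on the reacting atoms: `CC[S-:8].COC(=O)[CH2:9][Cl:2]>>CC[S:8][CH2:9]C(=O)OC.[Cl-:2]`.

Look at the structures with me. The sulfur partner `CC[S-:8]` is an ethyl chain that ends in S8, and S8 carries a formal negative charge. The carbon partner `COC(=O)[CH2:9][Cl:2]` is a methyl ester; C9 is the methylene carbon next to the ester carbonyl, and it holds the chlorine Cl2. In the products, `CC[S:8][CH2:9]C(=O)OC` has sulfur bonded to that methylene carbon, and `[Cl-:2]` has left with the negative charge. The ester group and the ethyl chain are drawn the same on both sides of the arrow.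

What is open, then? You can ask four things. Does the exchange at the methylene carbon pass through any resting place? Where on the path does the transition state lie? How long are the two changing bonds at chosen points along the way? And how high is the barrier?

We need two conventions to read what comes. For the bonds, by bond order is meant the Wiberg bond order in the IAO basis. For the energies, what follows is electronic energy at B3LYP-D3(BJ)/ma-def2-SVP (with p functions on hydrogen) in a conductor-like polarizable continuum model of acetonitrile wherever nothing else is named, with each barrier counted from the complex of the two partners; the geometries were optimised in that medium too.

Start with the shape of the path. In the calculation, the path runs in one stage. No intermediate has to be described, and you can walk from the reactant end to the product end in one go.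

Now stop at a point on the reactant side and look at C9 and its two partners, sulfur on one hand and chlorine on the other. There, 25% into the stretch of the path in which the bonds change, the electronic energy at B3LYP-D3(BJ)/ma-def2-SVP (with p functions on hydrogen) in a conductor-like polarizable continuum model of acetonitrile stands at 2.2 kcal/mol above the complex of the two partners; S8-C9 is 2.74 Å long (bond order 0.24), C9-Cl2 is 2.09 Å long (0.63).

Where is the top? According to the computed path, the transition state lies at 26% of the stretch of the path in which the bonds change. How is that position to be classed? Here judged by how far the bond changes have come, the transition state is early.

Walk on toward the products and keep your eye on the same two distances and the same two bond orders. Note also on which side of the complex the energy now stands. At the next stop, 51% into the stretch of the path in which the bonds change, the electronic energy at B3LYP-D3(BJ)/ma-def2-SVP (with p functions on hydrogen) in a conductor-like polarizable continuum model of acetonitrile stands at 2.2 kcal/mol below the complex of the two partners; S8-C9 is 2.48 Å long (bond order 0.54), C9-Cl2 is 2.37 Å long (0.31).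

You may want a marker for each bond by itself. For the sulfur bond, S8-C9 reaches half of its change at 48% of the stretch of the path in which the bonds change. For the chlorine bond, C9-Cl2 reaches half of its change at 38% of that stretch.

That leaves the height. How much does the complex of the two partners have to pay at the saddle point? On the path we have just walked, the answer of the calculation is a 2.1 kcal/mol barrier in electronic energy above the complex of the two partners at B3LYP-D3(BJ)/ma-def2-SVP (with p functions on hydrogen) in a conductor-like polarizable continuum model of acetonitrile. A second treatment of the energy on the same geometries yields a 7.7 kcal/mol barrier in electronic energy above the complex of the two partners at ωB97M-V/def2-TZVP//B3LYP-D3(BJ)/ma-def2-SVP (with p functions on hydrogen) in a conductor-like polarizable continuum model of acetonitrile.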